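Faced with `C[N-:3][N+:1]#[C:5]C(F)(F)F.C[C:7]#[C:9]c1c(F)c(F)c(F)c(F)c1F>>C[n:3]1[n:1][c:5](C(F)(F)F)[c:9](-c2c(F)c(F)c(F)c(F)c2F)[c:7]1C`, the forecaster reasoned that the step should be strongly exothermic since no bond would have to break. It concluded that the transition state should be early and that both forming bonds should still be long there.

The step drawn here, read from left to right, is a 1,3-dipolar cycloaddition of a nitrile imine to an alkyne. Partner A is `C[N-:3][N+:1]#[C:5]C(F)(F)F`, which bears N1, N3 and C5, and partner B is `C[C:7]#[C:9]c1c(F)c(F)c(F)c(F)c1F`, which bears C7 and C9. Partner A carries a methyl group on N3 and a trifluoromethyl group on C5, with N1 between them. Partner B is an internal alkyne with a methyl group on C7 and a pentafluorophenyl ring on C9. Two bonds must form, C5-C9 and N3-C7, and these close a five-membered ring that holds N3, N1, C5, C9 and C7.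

The forecaster reasoned that the trifluoromethyl group would make C5 the electron-poor end of the dipole and that N3 would be the nucleophilic end. It reasoned that the pentafluorophenyl ring would pull density from C9 and would build orbital coefficient on C7. The forecaster expected C5-C9 to be the shorter forming bond, since it would link two carbons in the more polarized pair. The forecaster expected N3-C7 to stay longer, since it would bring a methyl-bearing carbon toward a nitrogen that also bears a methyl group. The forecaster reasoned that the disubstituted alkyne and its ortho-fluorinated ring should add some cost to the barrier. It argued that the electronic match of the two termini should keep that cost in check, and it assumed that counting from the complex of the two partners should remove some attraction from the count.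

The account of the calculation begins with the geometry of the saddle point. The optimised structure has C5-C9 measuring 2.32 Å at the transition state. The forecast of 2.18 Å for C5-C9 came out 0.14 Å too short, which counts as a hit. The other forming bond shows N3-C7 measuring 2.39 Å. The forecast of 2.45 Å for N3-C7 came out 0.06 Å too long, which counts as a hit. At the other end of the path the ring is closed, with C5-C9 measuring 1.42 Å at the product end of the path and N3-C7 measuring 1.36 Å.

Lengths alone leave open how much bonding exists at the saddle point. By bond order is meant the Wiberg bond order in the IAO basis, by charge the IAO charge, at B3LYP-D3(BJ)/def2-SVP. On that scale the saddle point carries a bond order of 0.22 for C5-C9 at the transition state and a bond order of 0.19 for N3-C7. Within the partners the same structure has a bond order of 1.53 for N1-N3, a bond order of 2.02 for C5-N1 and a bond order of 2.50 for C9-C7. C5-C9 has made 17% of its change in bond order, and N3-C7 has made 15% of its change in bond order. The two forming bonds have made 16% of their change in bond order on average. C5-C9 and N3-C7 are about equally far along at the transition state. The blind forecast that the transition state would be early holds: the transition state is early. The path runs in one stage.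

For the frontier orbitals of the two partners, the gap from the HOMO of partner A to the LUMO of partner B at B3LYP-D3(BJ)/def2-SVP, 5.4 eV, and the gap from the HOMO of partner B to the LUMO of partner A at B3LYP-D3(BJ)/def2-SVP, 5.4 eV, are about the same.

Energies remain. Here the level is M06-2X/def2-TZVP//B3LYP-D3(BJ)/def2-SVP in the gas phase, energies are told in electronic energy and a barrier is measured from the complex of the two partners, save where something else is named. The ring closure carries a -107.9 kcal/mol reaction energy in electronic energy between the minima at the two ends of the path at M06-2X/def2-TZVP//B3LYP-D3(BJ)/def2-SVP in the gas phase. For the climb to the saddle point, the calculation gives a barrier that comes to 16.4 kcal/mol in electronic energy above the complex of the two partners at M06-2X/def2-TZVP//B3LYP-D3(BJ)/def2-SVP in the gas phase. The blind forecast of 14.0 kcal/mol for the barrier in electronic energy above the complex of the two partners at M06-2X/def2-TZVP//B3LYP-D3(BJ)/def2-SVP in the gas phase came out 2.4 kcal/mol too low.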